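`C#[CH:2].C[N:3](O)[C:7](N)=O`

Notes on this step, read off the drawing. C2 is a terminal alkyne carbon, and H2 sits on it. N3 carries a methyl group and a hydroxy group, and it is bonded to C7. C7 is a carbonyl carbon with an amino group as its third neighbour, so the second partner is a urea with N3 as one of its two nitrogens. The reaction as drawn: `C#[CH:2].C[N:3](O)[C:7](N)=O>>C#[C:2][N:3](C)O.N[CH:7]=O`. Reading the two sides against each other, C7-H2 forms and N3-C2 forms, while C2-H2 breaks and N3-C7 breaks. So two bonds form and two break, and C2, H2, C7 and N3 make a ring of four atoms at the transition state. H2 ends up on C7, which leaves as formamide, and N3 ends up on C2.

What should this cost, from the structures alone? The forecaster reasoned that a closed-shell exchange through four centres in neutral molecules would be expensive. It thought that H2, sitting on an sp carbon, would be relatively acidic. The forecaster argued that H2 would still have to go to a carbonyl carbon damped by two nitrogen donors, and that C7 would be a poor acceptor for it. It reasoned that N3-C7 would be stiffened as an amide-type bond, and that the hydroxy group on N3 would weaken it too little to make cleavage cheap. The forecaster expected the new N3-C2 bond to cost something as well, since the linear carbon C2 would have to bend. All of this should make the step costly.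

The sequence was the next thing to reason about. The forecaster expected the light H2 to slide from C2 toward C7 and the heavier N3-C7 bond to let go only afterward. C7-H2 should then change before N3-C7. The forecaster concluded that the path would run in two stages through the single transition state. It judged that the transition state would be central, roughly midway between the reactant complex and the products.

Four things to settle from here: how high the top is, where it lies, in what sequence the bonds go, and what H2 is doing around the top. Two conventions come before any energy. The level is B3LYP-D3(BJ)/def2-SVP in the gas phase and the energies are given in electronic energy, unless something else is named; a barrier is counted from the complex of the two partners. Also, by bond order is meant the Wiberg bond order in the IAO basis, by charge the IAO charge.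

Now the path, from the reactant end onward, with the four changing bonds in view. On the climb, 25% into the stretch of the path in which the bonds change, the electronic energy at B3LYP-D3(BJ)/def2-SVP in the gas phase stands at 37.4 kcal/mol above the complex of the two partners; C7-H2 is 2.59 Å long (bond order 0.00), N3-C2 is 1.66 Å long (0.65), C2-H2 is 1.11 Å long (0.91), N3-C7 is 1.49 Å long (0.88).

How high is the top of the path? The climb ends in a 73.0 kcal/mol barrier in electronic energy above the complex of the two partners at B3LYP-D3(BJ)/def2-SVP in the gas phase. Beside it stands an 81.8 kcal/mol barrier in electronic energy above the complex of the two partners at ωB97M-V/def2-TZVP//B3LYP-D3(BJ)/def2-SVP in the gas phase. On the height, the blind forecast of 58.0 kcal/mol for the barrier in electronic energy above the complex of the two partners at B3LYP-D3(BJ)/def2-SVP in the gas phase came out 15.0 kcal/mol too low.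

Where on the path does that top sit? The transition state lies at 72% of the stretch of the path in which the bonds change. Looking at its position, the blind forecast that the transition state would be central holds: judged by how far the bond changes have come, the transition state is central. And at the saddle point itself, which bond stands out? N3-C2 is further along than N3-C7 at the transition state, and at the transition state, N3-C2 is further along than C2-H2.

In what sequence do the four bonds go? Each has a mark on the path where it reaches the middle of its change. N3-C2 reaches half of its change at 20% of the stretch of the path in which the bonds change, and N3-C7 reaches half of its change at 69% of that stretch. For the two bonds to H2, C2-H2 reaches half of its change at 72% of that stretch, and C7-H2 reaches half of its change at 73% of that stretch. Along the path N3-C2 changes before N3-C7, and along the path N3-C2 changes before C2-H2. Along the path C7-H2 lags behind N3-C2. The two bonds to H2 go as a pair: along the path C2-H2 and C7-H2 change together. For the pair N3-C7 and C7-H2, the blind forecast that C7-H2 would change before N3-C7 along the path stays open: the calculation does not settle it. The forecast that the path would run in two stages holds: the path runs in two stages through a single transition state, with no minimum between them.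

The next thing to look at is H2 and what holds it to C2 and C7, along with N3-C7 next to it. On the other side of the saddle point, 75% into the stretch of the path in which the bonds change, the electronic energy at B3LYP-D3(BJ)/def2-SVP in the gas phase stands at 67.9 kcal/mol above the complex of the two partners; C7-H2 is 1.29 Å long (bond order 0.61), N3-C2 is 1.44 Å long (0.97), C2-H2 is 1.55 Å long (0.22), N3-C7 is 1.80 Å long (0.47).

The point at 75% of that stretch is not the path's end: its energy stands 62.5 kcal/mol above the minimum at the product end of the path. The calculation gives a reaction energy in electronic energy between the minima at the two ends of the path at B3LYP-D3(BJ)/def2-SVP in the gas phase that comes to 5.4 kcal/mol.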